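On the left of `C[C:9](=[O:6])[O:5][CH2:3][CH2:1]c1cccc(C#N)c1>>C[C:9]([OH:6])=[O:5].N#Cc1cccc([CH:1]=[CH2:3])c1` stands an ester whose alkyl part is a chain of two carbons, with the ester oxygen O5 on C3 and a benzene ring on C1. As drawn, from left to right, this step is an ester pyrolysis (syn elimination of an acid from a carboxylic or carbonic ester).

The reactant `C[C:9](=[O:6])[O:5][CH2:3][CH2:1]c1cccc(C#N)c1` is an acetate. C9 is its carbonyl carbon and bears a methyl group, the doubly bonded oxygen O6 and the singly bonded oxygen O5. O5 links C9 to C3, a methylene carbon that carries two hydrogens besides its bonds to O5 and C1. C1 is the neighbouring methylene carbon, and it carries H1, a second hydrogen and the benzene ring. That ring also bears a cyano group in the meta position, with one ring carbon between the carbon holding C1 and the carbon holding the cyano group. The cyano group, the ring and the methyl group on C9 keep their bonds on both sides of the arrow.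

The H1-C1 bond breaks and the H1-O6 bond forms, which hands H1 from carbon to the carbonyl oxygen. The C3-O5 bond breaks as well, and this parts the molecule in two. C1-C3 rises to a double bond, O5-C9 rises to a double bond, and C9-O6 drops to a single bond. At the saddle point the reacting atoms H1, O6, C9, O5, C3 and C1 form a ring of six atoms. The products are acetic acid, `C[C:9](=[O:5])[OH:6]`, with its new hydroxyl group at O6, and the styrene `[CH2:3]=[CH:1]c1cccc(C#N)c1`, with a new vinyl group on the ring, where C1 now bears one hydrogen and C3 two.

Barriers from the reactant at its lowest located minimum, in electronic energy, in the gas phase, on geometries optimised at B3LYP-D3(BJ)/def2-SVP. 45.2 kcal/mol at B3LYP-D3(BJ)/def2-SVP, 45.0 kcal/mol at B3LYP-D3(BJ)/def2-TZVP: this step's barrier moves by -0.2 kcal/mol between the two. Eight of ten of the 151 steps of its class computed alike show a move between -1.7 kcal/mol and 0.0 kcal/mol, with a median of -1.1 kcal/mol: this step lies inside that span. A next step of this class computed alike: its barrier at B3LYP-D3(BJ)/def2-SVP plus the class's median, give or take 1.1 kcal/mol, is what to expect at B3LYP-D3(BJ)/def2-TZVP: it held in eight of ten or more of these steps. For this step too the sum came within the allowance: 44.1 kcal/mol, 0.9 kcal/mol from its barrier at B3LYP-D3(BJ)/def2-TZVP; without the median added the miss is 0.2 kcal/mol; this step is one of the 151 steps counted.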